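Which bonds have to be made and broken, atom by atom, in `COC(=O)[CH:1](C(=O)OC)[CH2:9][S@@:5](C)=[O:8]>>COC(=O)[C:1](C(=O)OC)=[CH2:9].C[S:5][OH:8]`? As drawn, from left to right, this step is a sulfoxide syn elimination. You make one bond, H1-O8, and you break two, H1-C1 and C9-S5. What is the reactant? It is a sulfoxide in which S5 is a stereocentre and carries a methyl group, C9 and a doubly drawn O8. C9 is a methylene carbon that joins S5 to C1, and C1 carries H1 and two methyl ester groups. The atoms that lose a partner, C1 and C9, are neighbours. Where does the hydrogen end up? H1 passes from C1 to O8. C1-C9 rises to a double bond. What comes out? You get two molecules. The alkene `[CH2:9]=[C:1](C(=O)OC)C(=O)OC` has a methylene end at C9 and two methyl ester groups on C1. The second product, `C[S:5][OH:8]`, has S5 bonded to its methyl group and to O8 by a single bond, and O8 now carries the former H1.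

The geometries are those optimised in the gas phase, and a solvent model enters by single-point energies on them; all barriers rest on electronic energies from B3LYP-D3(BJ)/def2-SVP; the zero of every barrier is the reactant at its lowest located minimum. In the gas phase this step's barrier is 11.8 kcal/mol; in a conductor-like polarizable continuum model of toluene it is 12.5 kcal/mol; the shift with the change of medium is +0.7 kcal/mol. Across the 127 steps counted in this class, the barrier shifts by a median of +1.1 kcal/mol, in eight of ten steps by +0.4 kcal/mol to +1.6 kcal/mol; this step, itself counted, lies within that span. With a further step of the class in view, the estimate of the barrier in the conductor-like model of toluene is the value in the gas phase plus 1.1 kcal/mol; the margin on that is 0.7 kcal/mol, the span's greatest distance from the median; the margin speaks of the shift alone and leaves open whether the continuum model is right; more than half of the median shift is margin here (0.7 kcal/mol of 1.1 kcal/mol): the direction carries to a further step, the size much less so. Taking this step as the case, 11.8 kcal/mol plus 1.1 kcal/mol is 12.9 kcal/mol, while the conductor-like model of toluene gives 12.5 kcal/mol, and that leaves 0.4 kcal/mol, inside the margin; without the 1.1 kcal/mol of the rule the gap is 0.7 kcal/mol.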